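Start with what the forecaster could see, and what stayed hidden. It could see the structures, `O=[CH:6][O:5][CH2:1][CH2:4][CH3:3]>>[CH2:3]=[CH2:4].[O:5]=[CH2:1].O=[CH2:6]`, the list of bonds that change, and the level and medium that would be used. It saw no energy, no length and no bond order from the calculation.

What do the drawings tell you? One molecule, `[CH3:3][CH2:4][CH2:1][O:5][CH:6]=O`, falls apart into three. C3-H3 breaks, C4-C1 breaks and O5-C6 breaks, while C6-H3 forms. C3-C4 rises to a double bond, and C1-O5 rises to a double bond as well. The atoms H3, C3, C4, C1, O5 and C6 close a ring of six at the transition state.

Now the forecast. The forecaster reasoned that the costly feature is the landing place of H3, a carbonyl carbon with no lone pair to receive it. It reasoned that three sigma bonds would have to weaken at once, against a return of one sigma bond and two pi bonds. The forecaster held that cleaving O5-C6 would also give up the stabilisation of the ester group. From this it expected the barrier to stand above that of an ordinary ester pyrolysis. The forecaster judged that a fragmentation of this kind should have a late transition state with its breaking bonds already stretched. It expected C4-C1 to be stretched beyond a normal single bond. The forecaster thought that O5-C6 would be somewhat less advanced, because the carbonyl carbon would still hold its oxygen while H3 arrives.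

What does the calculation give? Look at the geometry of the saddle point: it shows 1.23 Å for C6-H3 and 1.61 Å for C3-H3 and 2.19 Å for C4-C1 and 1.74 Å for O5-C6 at the transition state. For reference, the ester begins with C4-C1 measuring 1.52 Å at the reactant end of the path and O5-C6 measuring 1.34 Å. How far have the bonds come? A word on the measure: the bond orders are of Wiberg's kind, in the IAO basis and the charges are IAO charges, at B3LYP-D3(BJ)/def2-SVP. By that measure, the four forming and breaking bonds have made 67% of their change in bond order on average at the transition state. On the two heavy-atom bonds, C4-C1 and O5-C6 are about equally far along at the transition state. On the two bonds to H3, at the transition state, C3-H3 and C6-H3 are about equally far along. As for the course of the path, the path runs in one stage.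

How high is the climb? The convention comes before the number: the level is ωB97M-V/def2-TZVP//B3LYP-D3(BJ)/def2-SVP in the gas phase and the energies are given in electronic energy, unless something else is named; a barrier is counted from the minimum at the reactant end of the path. The calculation gives a barrier of 98.0 kcal/mol in electronic energy above the minimum at the reactant end of the path at ωB97M-V/def2-TZVP//B3LYP-D3(BJ)/def2-SVP in the gas phase. For the whole step it gives a reaction energy of 60.8 kcal/mol in electronic energy between the minima at the two ends of the path at ωB97M-V/def2-TZVP//B3LYP-D3(BJ)/def2-SVP in the gas phase.

Now go through the guesses with me, one at a time. On the position of the saddle point: the blind forecast that the transition state would be late holds: the transition state is late. On the carbon-carbon distance: the blind forecast of 2.15 Å for C4-C1 at the transition state came out 0.04 Å too short, which counts as a hit. On the ester bond: the forecast of 1.95 Å for O5-C6 came out 0.21 Å too long. On the energy: the blind forecast of 78.0 kcal/mol for the barrier in electronic energy above the minimum at the reactant end of the path at ωB97M-V/def2-TZVP//B3LYP-D3(BJ)/def2-SVP in the gas phase came out 20.0 kcal/mol too low.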